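In `[NH:2]=[CH2:4].CC(C)[C:1](C)([OH:9])[CH2:5]N>>N[CH2:5][CH2:4][NH2:2].CC(C)[C:1](C)=[O:9]`, the tertiary carbon C1 of the amino alcohol `CC(C)[C:1](C)([OH:9])[CH2:5]N` bears a methyl group, an isopropyl group, the hydroxyl oxygen O9 with its hydrogen H9, and the methylene carbon C5; C5 in turn bears an amino group and two hydrogens. In the imine `[CH2:4]=[NH:2]`, C4 is a methylene end, double-bonded to N2, and N2 bears one hydrogen. All the molecules of the step are drawn neutral, and none of them contains a ring. Steps of two public data sets, computed anew, with the same pattern of forming, breaking and order-changing bonds between the same elements make up its class. Two bonds break as drawn. C1-C5 breaks, which detaches the aminomethyl fragment from the carbinol carbon, and O9-H9 breaks, which takes the hydrogen from the hydroxyl oxygen. Two bonds form. C5-C4 forms between the methylene carbon of the amino alcohol and the methylene carbon of the imine, and N2-H9 forms at the imine nitrogen. The carbon-oxygen bond C1-O9 rises to a double bond, and C4-N2 drops to a single bond. The amino nitrogen on C5 and the methyl and isopropyl groups on C1 carry no changing bond. At the saddle point the reacting atoms C1, C5, C4, N2, H9 and O9 form a ring of six atoms. New in the diamine `N[CH2:5][CH2:4][NH2:2]` is the carbon-carbon link C5-C4, with an amino group at each end of the chain, one of them the former imine nitrogen N2, which now bears two hydrogens. New in the ketone `C[C:1](=[O:9])C(C)C` is the carbonyl group at C1, which keeps its methyl and isopropyl groups. Barriers from the separated molecules, in electronic energy, in the gas phase, on geometries optimised at B3LYP-D3(BJ)/def2-SVP. This step's barrier is 62.4 kcal/mol at B3LYP/def2-SVP and 54.5 kcal/mol at B3LYP-D3(BJ)/def2-SVP: it moves by -7.9 kcal/mol. Over 130 steps of the class, computed alike, that change has a median of -6.7 kcal/mol; its middle eight tenths run from -8.1 kcal/mol to -5.5 kcal/mol: this step lies inside that span. In eight of ten or more of these steps the class's median, added to the barrier at B3LYP/def2-SVP, gave the barrier at B3LYP-D3(BJ)/def2-SVP to within 1.4 kcal/mol: on a next step of the class computed alike allow for that much. This step's own sum, 55.7 kcal/mol, misses its barrier at B3LYP-D3(BJ)/def2-SVP by 1.2 kcal/mol: within the allowance; with nothing added the two barriers lie 7.9 kcal/mol apart; this step is itself among the 130 steps counted.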